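At the reactant end of the path stand two separate molecules, and every bond of interest can be read off the drawing. The reaction as drawn is `c1ccc([N-:4][N+:9]#[C:6]C2CC2)cc1.FC(F)(F)[C:5]#[N:3]>>FC(F)(F)[c:5]1[n:4](-c2ccccc2)[n:9][c:6](C2CC2)[n:3]1`. As drawn, from left to right, this step is a 1,3-dipolar cycloaddition of a nitrile imine to a cyano group.

Take the molecule with the phenyl ring, `[C:6](#[N+:9][N-:4]c1ccccc1)C1CC1`. Its reacting part is a chain of three atoms. N4 carries the phenyl ring and the formal negative charge, N9 stands in the middle with the formal positive charge, and C6 carries the cyclopropyl ring. The drawing joins N9 to C6 by a triple bond. In the other molecule, `[N:3]#[C:5]C(F)(F)F`, C5 carries the trifluoromethyl group and is joined to N3 by a triple bond.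

Two bonds form, C6-N3 and N4-C5. Each joins an end of the chain to an end of the cyano group. The product, `FC(F)(F)[c:5]1[n:3][c:6](C2CC2)[n:9][n:4]1-c1ccccc1`, holds a five-membered ring of three nitrogens and two carbons, with the phenyl ring on one ring nitrogen, the cyclopropyl ring on one ring carbon and the trifluoromethyl group on the other. C6-N9 and N3-C5, drawn triple in the reactants, are ring bonds in the product.

Two conventions carry the numbers from here on. Unless something else is named, an energy here is an electronic energy at B3LYP-D3(BJ)/def2-SVP in the gas phase and a barrier is counted from the complex of the two partners. By bond order is meant the Wiberg bond order in the IAO basis, by charge the IAO charge.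

Where does the transition state lie? 32% of the stretch of the path in which the bonds change lies before the transition state. The atom pairs to look at on this stretch are C6 with N3 and N4 with C5. The point at 32% of the stretch of the path in which the bonds change has an electronic energy at B3LYP-D3(BJ)/def2-SVP in the gas phase of 5.7 kcal/mol above the complex of the two partners, with 2.27 Å for C6-N3 (bond order 0.21), 2.16 Å for N4-C5 (0.26).

How high is the climb to the transition state? The calculation gives a barrier of 5.7 kcal/mol above the complex of the two partners, in electronic energy at B3LYP-D3(BJ)/def2-SVP in the gas phase. Beside it stands a barrier of 7.1 kcal/mol above the complex of the two partners, in electronic energy at ωB97M-V/def2-TZVP//B3LYP-D3(BJ)/def2-SVP in the gas phase.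

How far have the two forming bonds come at the transition state? At the transition state the two forming bonds stand, on average, at 18% of their change in bond order; under 40% counts as early and over 60% as late, so it is early; the per cent of the stretch measures something else, the place on the way.

Do C6-N3 and N4-C5 change one after the other, or side by side? Along the path N4-C5 and C6-N3 change together. The path has a single stage. C6-N3 reaches half of its change at 61% of the stretch of the path in which the bonds change, and N4-C5 reaches half of its change at 61% of that stretch.

Now the same pairs again, C6 with N3 and N4 with C5. The point at 97% of the stretch of the path in which the bonds change has an electronic energy at B3LYP-D3(BJ)/def2-SVP in the gas phase of 56.9 kcal/mol below the complex of the two partners, with 1.42 Å for C6-N3 (bond order 1.21), 1.45 Å for N4-C5 (1.16). At 97% of that stretch the path is not yet at its end: the energy there lies 20.6 kcal/mol above the minimum at the product end of the path. The step has a -77.5 kcal/mol reaction energy between the minima at the two ends of the path, in electronic energy at B3LYP-D3(BJ)/def2-SVP in the gas phase.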